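`CCOC(=O)[C:7]1=[C:5](C(=O)OC)[C:1](=[O:10])[C:2](=[O:6])[O:9]1`

O9-C2 and C2-C1 have to break in `CCOC(=O)[C:7]1=[C:5](C(=O)OC)[C:1](=[O:10])[C:2](=[O:6])[O:9]1>>CCOC(=O)[C:7]([C:5](C(=O)OC)=[C:1]=[O:10])=[O:9].[C-:2]#[O+:6]`: which molecules stand on each side of this step, and what becomes of the atoms at those two bonds?

As drawn, from left to right, this step is a loss of carbon monoxide from a furan-2,3-dione to an alpha-oxoketene.

Take the left side first. The reactant `CCOC(=O)[C:7]1=[C:5](C(=O)OC)[C:1](=[O:10])[C:2](=[O:6])[O:9]1` is one molecule with a five-membered ring of four carbons and one oxygen. O9 is the ring oxygen, bonded to C2 and C7. C2 carries O6 as its carbonyl oxygen and is bonded to C1, which carries O10 as its own carbonyl oxygen. The ring's carbon-carbon double bond is C5-C7, with an ethyl ester group on C7 and a methyl ester group on C5.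

The right side holds two molecules. One is carbon monoxide, `[C-:2]#[O+:6]`, made of C2 and O6 alone, with a formal negative charge on C2 and a formal positive charge on O6. The other is the open-chain alpha-oxoketene `CCOC(=O)[C:7](=[O:9])[C:5](=[C:1]=[O:10])C(=O)OC`, which holds every other atom of the reactant. No bond forms between atoms that stand apart in the reactant. In the chain, O9 has C7 as its sole neighbour, and O9-C7 rises to a double bond, the ketone carbonyl group. C1-C5 rises to a double bond, and C1 is the ketene carbon. C5-C7 drops to a single bond. C2-O6 rises to a triple bond.

A single level serves throughout, B3LYP-D3(BJ)/def2-SVP in the gas phase, for geometries and harmonic frequencies too; in this class one molecule becomes two; the two reaction energies told here are taken between the separate, relaxed molecules of the two sides, as the product side's energy less the reactant side's. The electronic reaction energy of this step, 14.4 kcal/mol, becomes 10.6 kcal/mol with zero-point energy: the correction amounts to -3.8 kcal/mol. Every vibration keeps some energy even at absolute zero, its zero-point energy; two molecules made from one have fewer vibrations together than the one had. For the 8,144 computed steps of whatever class in which one molecule becomes two, the largest with 24 non-hydrogen atoms, the median of the corrections is -3.8 kcal/mol and four in five fall between -5.0 kcal/mol and -2.4 kcal/mol; without a class to go by, the estimate is the electronic reaction energy less 3.8 kcal/mol, give or take 1.4 kcal/mol. For the 350 steps counted in this class alone the correction has a median of -4.3 kcal/mol and spans -4.5 kcal/mol to -3.9 kcal/mol in four cases of five; the step told here stands over that range. The reaction energy with zero-point energy of a further step of this class is estimated by its electronic reaction energy less 4.3 kcal/mol, the margin being 0.4 kcal/mol, as far as that range reaches from the median; it is the correction's spread that the margin measures: how accurate the reaction energy is at this level is another matter. On this step the rule by the count of molecules gives 10.6 kcal/mol, which is the computed value to the tenth. The class's rule yields 14.4 kcal/mol less 4.3 kcal/mol, that is 10.1 kcal/mol, and leaves 0.5 kcal/mol to the computed 10.6 kcal/mol: outside the class's margin of 0.4 kcal/mol; the nearer estimate is the coarser one. With the geometries unchanged, a better level, ωB97M-V/def2-TZVP, gives this step an electronic reaction energy of +7.4 kcal/mol.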